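A: I have two molecules in front of me, `[CH2:2]=[N+:7](C)[N-:4]C(=O)c1ccccc1` and `[CH:8]#[C:1]CF`: which bonds change when they react, and how high is the barrier between them?

B: Let us start at the reactant end and read the two structures slowly, atom by atom. In the first molecule, N7 carries the positive charge. It holds a methyl group, a double bond to the methylene carbon C2, and a single bond to N4. N4 carries the negative charge and the benzoyl group. The second molecule is a terminal alkyne: C8 bears the hydrogen, C1 bears the fluoromethyl group, and a triple bond joins the two. On the left of the arrow, the two molecules share no bond. Now write the step with its labels: `C[N+:7](=[CH2:2])[N-:4]C(=O)c1ccccc1.FC[C:1]#[CH:8]>>C[N:7]1[CH2:2][CH:8]=[C:1](CF)[N:4]1C(=O)c1ccccc1`. As drawn, from left to right, this step is a 1,3-dipolar cycloaddition of an azomethine imine to an alkyne.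

On the right of the arrow, C2 is bonded to C8 and N4 is bonded to C1, so two bonds form: C2-C8 and N4-C1. C2-N7 drops to a single bond, and C8-C1, drawn triple on the left, is drawn double on the right. The formal charges on N7 and N4 are gone from the drawing. The product, `CN1CC=C(CF)N1C(=O)c1ccccc1`, holds a five-membered ring with two neighbouring nitrogen atoms in it.

The drawing stops there, and the rest comes from the calculation. Two conventions come first. Unless something else is named, barriers are counted from the complex of the two partners and given in electronic energy, in the gas phase, at B3LYP-D3(BJ)/def2-SVP. Also, the bond orders are of Wiberg's kind, in the IAO basis and the charges are IAO charges.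

Look at the atom pairs C2, C8 and N4, C1. At 24% of the stretch of the path in which the bonds change, the electronic energy at B3LYP-D3(BJ)/def2-SVP in the gas phase is 8.6 kcal/mol above the complex of the two partners, with C2-C8 at 2.27 Å (bond order 0.23), N4-C1 at 2.51 Å (0.14).

Where does the transition state lie? The transition state comes at 31% of the stretch of the path in which the bonds change.

How high is that point? The calculation places there a barrier that comes to 9.3 kcal/mol above the complex of the two partners, in electronic energy at B3LYP-D3(BJ)/def2-SVP in the gas phase. Beside it stands a barrier that comes to 12.6 kcal/mol above the complex of the two partners, in electronic energy at ωB97M-V/def2-TZVP//B3LYP-D3(BJ)/def2-SVP in the gas phase.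

Do the two forming bonds change together or one after the other? Along the path C2-C8 changes before N4-C1. Taking each bond by itself, C2-C8 has made half of its change by 39% of the stretch of the path in which the bonds change, and N4-C1 has made half of its change by 63% of that stretch.

How far have the forming bonds come at the transition state? Early or late is judged here by the bond orders: on average the two forming bonds have come 26% of their way at the transition state (early under 40%, late over 60%), which makes it early; the place on the way, in per cent of the stretch, is a second measure. The path has a single stage.

Turn again to C2-C8 and N4-C1. At 98% of the stretch of the path in which the bonds change, the electronic energy at B3LYP-D3(BJ)/def2-SVP in the gas phase is 39.3 kcal/mol below the complex of the two partners, with C2-C8 at 1.53 Å (bond order 0.99), N4-C1 at 1.56 Å (0.96). At 98% of that stretch the path is not yet at its end: the energy there lies 15.9 kcal/mol above the minimum at the product end of the path. For the step there is a reaction energy that comes to -55.2 kcal/mol between the minima at the two ends of the path, in electronic energy at B3LYP-D3(BJ)/def2-SVP in the gas phase.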